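The groups on and next to the reacting atoms can be read off the reaction as drawn: `CC[N+:7](=[CH2:5])[O-:6].O=C1OC[CH:4]=[CH:9]1>>CC[N:7]1[CH2:5][C@@H:9]2C(=O)OC[C@@H:4]2[O:6]1`. The step drawn here, read from left to right, is a 1,3-dipolar cycloaddition of a nitrone to an alkene. The nitrone supplies three reacting atoms, C5, N7 and O6. Its nitrogen N7 bears an ethyl group and a formal positive charge and is double-bonded to C5, a methylene end with two hydrogens. O6 is attached to N7 and bears a formal negative charge. The alkene partner is a five-membered ring ester, a lactone. Its double bond links C4 and C9, and each of these two carbons carries one hydrogen. C9 stands next to the carbonyl carbon of the ester group, while C4 stands next to the ring methylene, which is bonded to the ring oxygen. Two bonds form in this step. C5-C9 forms between the methylene end and the alkene carbon beside the carbonyl group, and O6-C4 forms between the oxygen and the alkene carbon beside the ring methylene. C5-N7 drops to a single bond, and C9-C4 drops to a single bond. At the saddle point the reacting atoms form a ring of five atoms, and the transition state is endo. The product carries a new five-membered ring of N7, C5, C9, C4 and O6, fused to the lactone at C9-C4. N7 now bears the ethyl group, C5 and O6, with both formal charges gone, and C9 and C4 are stereocentres as drawn, each with its one hydrogen. Electronic energies in the gas phase, barriers from the separated molecules; both levels on geometries from B3LYP-D3(BJ)/def2-SVP. This step's barrier reads 12.3 kcal/mol at B3LYP/def2-SVP and 3.6 kcal/mol at B3LYP-D3(BJ)/def2-SVP, a move by -8.7 kcal/mol. The 299 steps of its class computed alike show -8.6 kcal/mol in the median for that change, eight of ten between -10.1 kcal/mol and -7.3 kcal/mol: this step lies inside that span. A next step of this class computed alike: its barrier at B3LYP/def2-SVP plus the class's median, give or take 1.5 kcal/mol, is what to expect at B3LYP-D3(BJ)/def2-SVP: it held in eight of ten or more of these steps. For this step too the sum came within the allowance: 3.7 kcal/mol, 0.1 kcal/mol from its barrier at B3LYP-D3(BJ)/def2-SVP; with nothing added the two barriers lie 8.7 kcal/mol apart; this step is one of the 299 steps counted.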